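`c1ccc([N-:3][N+:2]#[CH:6])cc1.CCO[C:1]#[CH:7]>>CCO[c:1]1[n:3](-c2ccccc2)[n:2][cH:6][cH:7]1`

`c1ccc([N-:3][N+:2]#[CH:6])cc1.COC[C:1]#[CH:7]>>COC[c:1]1[n:3](-c2ccccc2)[n:2][cH:6][cH:7]1`

Read from left to right, both reactions drawn here are of one class: each is a 1,3-dipolar cycloaddition of a nitrile imine to an alkyne.

The single change between the two structures lies on the alkyne: the ethoxy member carries an ethoxy group on C1, and the methoxymethyl member carries a methoxymethyl group on that same carbon. In the ethoxy member an oxygen is bonded directly to C1; in the methoxymethyl member a methylene carbon stands between C1 and the oxygen. C1 is itself a reacting atom, one end of a bond that forms: the group sits on an atom of the new ring. The other molecule is the same in both reactions: a nitrile imine with a hydrogen on C6, a triple bond C6-N2, a formal positive charge on N2, and a formal negative charge on N3, which bears a phenyl ring. The alkyne is terminal, with a hydrogen on C7. Two bonds form, C6-C7 and N3-C1, and none breaks. The five atoms N3, N2, C6, C7 and C1 close into a ring. C6-N2 and C7-C1, both triple as drawn, stand as ring bonds of the product. Each product is a pyrazole with the phenyl ring on N3, hydrogens on C6 and C7, and the varied group on C1, next to N3.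

Both members' barriers are counted from the separated molecules; one set of geometries, from B3LYP-D3(BJ)/def2-SVP, serves both kinds of energy, and the harmonic frequencies come from there too; the numbers compared are barriers at B3LYP-D3(BJ)/def2-SVP in the gas phase; at 1.0 kcal/mol or less a gap counts as too close to call; for the free energies every molecule counts as an ideal gas at 1 atm and 298.15 K; two freely moving molecules have become one body at the saddle point, which trades translation and rotation for vibration, and the free energy counts this trade where the electronic energy does not.

In electronic energy the calculation gives 4.4 kcal/mol for the ethoxy member and 2.9 kcal/mol for the methoxymethyl member; between the two lies a gap of 1.5 kcal/mol, the methoxymethyl member being the lower.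

For the ethoxy member the barrier in free energy is 17.0 kcal/mol, for the methoxymethyl member it is 15.2 kcal/mol: the two lie 1.8 kcal/mol apart, and the methoxymethyl member has the lower barrier.

The barriers move by +12.6 kcal/mol for the ethoxy member and by +12.3 kcal/mol for the methoxymethyl member between electronic energy and free energy; the gap, the methoxymethyl member's barrier less the ethoxy member's, goes from -1.5 kcal/mol to -1.8 kcal/mol: a move of 0.3 kcal/mol.

For the 59 pairs counted in this class, which 82 reactions make up, a single barrier moves by a median of 12.1 kcal/mol, the gap of a pair by a median of 0.5 kcal/mol, signs left aside; eight of ten gaps stay within 0.8 kcal/mol; the order that is called in electronic energy, in 28 pairs, stands in free energy in 20, is turned round in none and is too close to call in 8; this pair is one of those counted.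

Should a further pair of this class come up, the gap in free energy is usually found within 0.8 kcal/mol of the gap in electronic energy; a barrier by itself moves by 12.1 kcal/mol in the median, at least twice as far as a gap (0.5 kcal/mol); the 0.8 kcal/mol comes from the spread of the gaps' moves and says nothing of the error of the harmonic treatment.

For this pair the gap's move is 0.3 kcal/mol: within the 0.8 kcal/mol that covers eight cases of ten; the order of the two holds, with the methoxymethyl member the lower in electronic energy as in free energy.

How often such an estimate holds was counted on some computed cases of the class; for further cases it may hold less often.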